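I start at the reactant end of the path, with both partners on the page. Here is the step as drawn: `C=C[C:7]#[N+:1][O-:4].C[C:9](C)=[N:8]C(F)(F)F>>C=C[C:7]1=[N:1][O:4][C:9](C)(C)[N:8]1C(F)(F)F`. As drawn, from left to right, this step is a 1,3-dipolar cycloaddition of a nitrile oxide to an imine.

I read the left partner. C7 carries a vinyl group and a triple bond to N1. N1 carries the positive charge. O4 is bonded to N1 and carries the negative charge. Now the right partner. C9 bears two methyl groups and a double bond to N8. N8 bears a trifluoromethyl group. Neither partner holds a ring.

I read the right side of the arrow. The product holds a ring of five atoms. I walk round it: C7, N1, O4, C9, N8, and back to C7. Two bonds form, C7-N8 and O4-C9. I commit to that. N8-C9 drops to a single bond. C7-N1 is drawn triple on the left and double on the right. The vinyl group stays on C7. The two methyl groups stay on C9. The trifluoromethyl group stays on N8.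

That is all the drawing gives me. Now I need numbers for the bonds and the energies. The bond orders are of Wiberg's kind, in the IAO basis and the charges are IAO charges. I also fix my yardstick: unless something else is named, barriers are counted from the complex of the two partners and given in electronic energy, in the gas phase, at B3LYP-D3(BJ)/def2-SVP.

I take C7 with N8 and O4 with C9 from the calculation. 2% into the stretch of the path in which the bonds change, the electronic energy at B3LYP-D3(BJ)/def2-SVP in the gas phase stands at 9.4 kcal/mol above the complex of the two partners; C7-N8 is 2.46 Å long (bond order 0.05), O4-C9 is 2.53 Å long (0.06).

Where does the transition state lie? The transition state lies at 34% of the stretch of the path in which the bonds change.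

How high is the barrier? The calculation gives a 16.6 kcal/mol barrier in electronic energy above the complex of the two partners at B3LYP-D3(BJ)/def2-SVP in the gas phase, next to an 18.3 kcal/mol barrier in electronic energy above the complex of the two partners at ωB97M-V/def2-TZVP//B3LYP-D3(BJ)/def2-SVP in the gas phase.

How far have the two forming bonds come at the transition state? The two forming bonds have made 28% of their change in bond order at the transition state, on average: by that measure (under 40% early, over 60% late) it is early; where it lies on the way, in per cent of the stretch, is another measure. Along the path the bonds change in one stage.

Then I return to the atoms C7 and N8, and to O4 and C9. 74% into the stretch of the path in which the bonds change, the electronic energy at B3LYP-D3(BJ)/def2-SVP in the gas phase stands at 5.8 kcal/mol below the complex of the two partners; C7-N8 is 1.57 Å long (bond order 0.88), O4-C9 is 1.82 Å long (0.64).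

The path goes on beyond the point at 74% of that stretch: the energy there is still 21.8 kcal/mol above the minimum at the product end of the path. The whole step has a reaction energy that comes to -27.6 kcal/mol in electronic energy between the minima at the two ends of the path at B3LYP-D3(BJ)/def2-SVP in the gas phase.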